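I begin with the ring of five reacting atoms, and I read it off the drawn reaction: `CCOC(=O)[C:1]#[N+:5][O-:4].CC(=O)[C:3]#[CH:6]>>CCOC(=O)[c:1]1[n:5][o:4][cH:6][c:3]1C(C)=O`. One molecule brings the chain C1, N5, O4. The other brings C3 and C6, the two ends of its triple bond. The ester group stays on C1, the acetyl group stays on C3, and C6 keeps its hydrogen. Two bonds form: C1-C3 and O4-C6. That closes the ring of the product, and N5 and O4 stay joined inside it. The step drawn here, read from left to right, is a 1,3-dipolar cycloaddition of a nitrile oxide to an alkyne.

So I know what happens. Now the open questions. How high is the barrier? What number does it take in each kind of energy? What becomes of it at another level, or in another medium?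

I need a convention before I quote anything. From here on, unless the sentence names something else, read every energy as electronic energy at ωB97M-V/def2-TZVP on geometries from B3LYP-D3(BJ)/def2-SVP in the gas phase and every barrier as measured from the separated molecules. On that footing, the calculation finds a 9.8 kcal/mol barrier above the separated molecules, in electronic energy at ωB97M-V/def2-TZVP//B3LYP-D3(BJ)/def2-SVP in the gas phase.

I go through the kinds of energy one at a time. Zero-point energy is the first term to add, and with it I write down a 10.5 kcal/mol barrier above the separated molecules, in electronic energy with zero-point energy at ωB97M-V/def2-TZVP//B3LYP-D3(BJ)/def2-SVP in the gas phase. The enthalpy of activation is the difference in enthalpy between the transition state and the separated reactants. Here I get a 10.1 kcal/mol barrier above the separated molecules, in enthalpy at ωB97M-V/def2-TZVP//B3LYP-D3(BJ)/def2-SVP in the gas phase. Free energy is the next kind, and I note a 23.6 kcal/mol barrier above the separated molecules, in free energy (harmonic, 1 atm) at ωB97M-V/def2-TZVP//B3LYP-D3(BJ)/def2-SVP in the gas phase. Then I turn to the treatment of the low modes, which brings a 24.1 kcal/mol barrier above the separated molecules, in free energy (low modes after Grimme, 1 atm) at ωB97M-V/def2-TZVP//B3LYP-D3(BJ)/def2-SVP in the gas phase. The standard state is the last thing to vary. I switch it and have a 21.7 kcal/mol barrier above the separated molecules, in free energy (harmonic, 1 M) at ωB97M-V/def2-TZVP//B3LYP-D3(BJ)/def2-SVP in the gas phase. With the low modes treated again, the entry is a 22.2 kcal/mol barrier above the separated molecules, in free energy (low modes after Grimme, 1 M) at ωB97M-V/def2-TZVP//B3LYP-D3(BJ)/def2-SVP in the gas phase.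

Now I hold the structures still and vary the level. Level after level on the same structures (the saddle point and the minima on both sides, from B3LYP-D3(BJ)/def2-SVP), the barrier in electronic energy above the separated molecules in the gas phase reads 4.9 kcal/mol at B3LYP-D3(BJ)/def2-SVP, 11.3 kcal/mol at B3LYP/6-31G(d), 3.6 kcal/mol at B3LYP-D3(BJ)/6-31G(d) and 9.8 kcal/mol at ωB97M-V/def2-TZVP. I take two of these levels one at a time. Set against B3LYP-D3(BJ)/def2-SVP, B3LYP/6-31G(d)//B3LYP-D3(BJ)/def2-SVP raises the barrier, counted from the separated molecules, by 6.4 kcal/mol; both barriers are in electronic energy in the gas phase. Then the second one: set against B3LYP-D3(BJ)/def2-SVP, B3LYP-D3(BJ)/6-31G(d)//B3LYP-D3(BJ)/def2-SVP lowers the barrier, counted from the separated molecules, by 1.3 kcal/mol; both barriers are in electronic energy in the gas phase.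

The medium is the last thing I vary. Two solvents remain, each under two models. I start with the first solvent: at B3LYP-D3(BJ)/def2-SVP, in electronic energy, a conductor-like polarizable continuum model of acetonitrile in place of the gas phase raises the barrier, counted from the separated molecules, by 2.6 kcal/mol. Its second model comes next: at B3LYP-D3(BJ)/def2-SVP, in electronic energy, the SMD (solvation model based on density) continuum model of acetonitrile in place of the gas phase raises the barrier, counted from the separated molecules, by 2.8 kcal/mol. I move on to the other solvent: at B3LYP-D3(BJ)/def2-SVP, in electronic energy, a conductor-like polarizable continuum model of toluene in place of the gas phase raises the barrier, counted from the separated molecules, by 1.5 kcal/mol. Its second model closes the list: at B3LYP-D3(BJ)/def2-SVP, in electronic energy, the SMD (solvation model based on density) continuum model of toluene in place of the gas phase raises the barrier, counted from the separated molecules, by 2.4 kcal/mol.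

Where does the step lead? The path ends with a -82.3 kcal/mol reaction energy between the minima at the two ends of the path, in electronic energy at ωB97M-V/def2-TZVP//B3LYP-D3(BJ)/def2-SVP in the gas phase. It also shows a -75.3 kcal/mol reaction energy between the minima at the two ends of the path, in electronic energy at B3LYP-D3(BJ)/def2-SVP in the gas phase.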